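`C[C:4]#[N+:9][CH-:3][C:1](F)=[CH2:5]>>C[C:4]1=[N:9][CH:3]=[C:1](F)[CH2:5]1`

`C[Si](C)(C)[C:1](=[CH2:5])[CH-:3][N+:9]#[C:4]C>>C[Si](C)(C)[C:1]1=[CH:3][N:9]=[C:4](C)[CH2:5]1`

The two reactions shown share their class: either one, taken from left to right as drawn, is a 1,5-electrocyclisation of a C-vinyl nitrile ylide.

One group separates the two reactions: the fluoro member carries a fluorine atom on C1 where the trimethylsilyl member carries a trimethylsilyl group. Each left-hand side is an open chain: a methylene end, C5, is double-bonded to C1, C1 is bonded to C3, C3 to N9, and N9 is triple-bonded to C4, which bears a methyl group. N9 carries a formal positive charge and C3 a formal negative charge. Each right-hand side is a neutral five-membered ring of C4, N9, C3, C1 and C5. Both reactions share one set of bond changes. The ring closes through a new bond, C4-C5. C1-C5 drops to a single bond. C3-C1 rises to a double bond. C4-N9, a triple bond on the left-hand side, is a double bond on the right-hand side. Both formal charges are gone. On each side the changed group stands on C1, an atom whose bonds change and the neighbour of C5, one end of the new bond.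

Structures are not part of the comparison: reactants and products are those of B3LYP-D3(BJ)/def2-SVP, and so are the harmonic frequencies; for both members the reaction energy is taken between the reactant and the product, each at its lowest located minimum, right-hand side less left-hand side; lower means more negative or less positive, and a lower member is named only where the two differ by more than 1.0 kcal/mol; what is compared throughout is the reaction energy at B3LYP-D3(BJ)/def2-SVP in the gas phase; in the free energies the temperature is 298.15 K and each molecule is an ideal gas at 1 atm.

For the reaction energy in electronic energy the calculation returns -36.7 kcal/mol for the fluoro member and -42.3 kcal/mol for the trimethylsilyl member, so that the trimethylsilyl member lies 5.6 kcal/mol lower.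

The reaction energies in free energy are -33.0 kcal/mol (the fluoro member) and -40.1 kcal/mol (the trimethylsilyl member): the trimethylsilyl member is lower in reaction energy by 7.1 kcal/mol.

Run the trimethylsilyl member's reaction forwards and the fluoro member's backwards, on paper: the energy of that exchange is the trimethylsilyl member's reaction energy less the fluoro member's.

On going from electronic energy to free energy the reaction energy of the fluoro member shifts by +3.7 kcal/mol, the one of the trimethylsilyl member by +2.2 kcal/mol: the difference goes from -5.6 kcal/mol to -7.1 kcal/mol, a change of 1.5 kcal/mol.

For this class the count runs over 112 pairs, which draw on 98 reactions: by size, reaction energies shift by 3.9 kcal/mol in the median and differences change by 0.6 kcal/mol; eight in ten differences change by no more than 1.1 kcal/mol; of 81 pairs with a lower member in electronic energy, that member is still the lower in free energy in 78, the other one in none, and the call is too close in 3; this pair was itself counted.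

In the case of one more pair from this class, the difference in electronic energy is kept as the estimate in free energy, with 1.1 kcal/mol either way covering eight cases out of ten; in 78 of the 81 ranked pairs the lower member stays the same; for a single reaction energy the median shift is 3.9 kcal/mol, two times the difference's 0.6 kcal/mol or more; the accuracy of the harmonic treatment is not what these counts test.

Carried over unchanged, this pair's difference would be off by 1.5 kcal/mol, outside the 1.1 kcal/mol allowed; the ranking is the same both times: the trimethylsilyl member lies lower in electronic energy and in free energy.

How often such an estimate holds was counted on some computed cases of the class; for further cases it may hold less often.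

With the geometries unchanged, a better level, ωB97M-V/def2-TZVP, gives electronic reaction energies of -45.7 kcal/mol for the fluoro member and -52.1 kcal/mol for the trimethylsilyl member.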